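The bonds to be made in `FC(F)(F)[C:2]([CH:3]=[C:6]=[O:8])=[O:7].C1C[C:4](=[O:1])CCO1>>FC(F)(F)[C:2]1=[CH:3][C:6](=[O:8])[O:1][C:4]2(CCOCC2)[O:7]1` are O7-C4 and C6-O1. As drawn, from left to right, this step is a [4+2] cycloaddition of an alpha-oxoketene with a carbonyl compound to a 1,3-dioxin-4-one.

The ketene partner, `[O:8]=[C:6]=[CH:3][C:2](=[O:7])C(F)(F)F`, has C6 at the centre of its cumulated unit: C6 is doubly bonded to O8 on one side and to C3 on the other. C3 bears one hydrogen and is singly bonded to C2. C2 is a ketone carbon, with O7 as its carbonyl oxygen and the trifluoromethyl group as its remaining substituent. The other partner, `[O:1]=[C:4]1CCOCC1`, is a cyclic ketone with a ring of six atoms, five carbons and one oxygen. C4 is its carbonyl carbon and O1 its carbonyl oxygen. Two methylene groups flank C4, and each leads through a further methylene group to the ring oxygen, so C4 carries no hydrogen. Both partners are neutral, and neither has a formal charge on any atom.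

Across the step, O7 attaches to C4 and O1 attaches to C6. O7-C2 drops to a single bond, C3-C6 drops to a single bond, and C4-O1 drops to a single bond, while C2-C3 rises to a double bond. The product, `[O:8]=[C:6]1[CH:3]=[C:2](C(F)(F)F)[O:7][C:4]2(CCOCC2)[O:1]1`, contains a new ring of six atoms: C2, C3, C6, O1, C4 and O7. C2 now bears O7 and the trifluoromethyl group on its new double bond to C3. C6 is now a lactone carbonyl carbon, with O8 as its carbonyl oxygen. C4 now bears O1 and O7 and is the spiro centre shared by the new ring and the old one.

The geometries come from B3LYP-D3(BJ)/def2-SVP; the barriers, electronic energies in the gas phase, count from the complex of the two partners. The two molecules first bind to a complex that lies 5.9 kcal/mol below them at B3LYP/def2-SVP; the saddle point lies above that complex and 0.7 kcal/mol below the separated molecules: hence the barriers here count from the complex. The depth of the complex is no sharp number here: in a double-zeta basis close partners borrow each other's basis functions, and that lowers both the complex and the transition state by a few kcal/mol against the separated molecules. Between B3LYP/def2-SVP and B3LYP-D3(BJ)/def2-SVP this step's barrier moves by -1.0 kcal/mol: from 5.2 kcal/mol to 4.2 kcal/mol. The class's own record, 248 steps computed alike: a median move of -0.7 kcal/mol, eight of ten from -1.7 kcal/mol to +1.4 kcal/mol: this step lies inside that span. What to allow for on a next step of this class computed alike: 2.1 kcal/mol around the barrier at B3LYP/def2-SVP with the class's median added, as in eight of ten or more of these steps. On this step itself 5.2 kcal/mol with the median added gives 4.5 kcal/mol, 0.3 kcal/mol from the 4.2 kcal/mol at B3LYP-D3(BJ)/def2-SVP: within that allowance; taken as it is, the barrier at B3LYP/def2-SVP misses that at B3LYP-D3(BJ)/def2-SVP by 1.0 kcal/mol; this step is one of the 248 steps counted.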